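`C[C:6]#[C:7]C.CCC[S:1][OH:9]`

Look first at what sits on the reacting atoms. In the alkyne, C6 and C7 are the two carbons of the triple bond, and each of them carries one methyl group. Neither carries a hydrogen. In the acid, S1 holds a propyl chain and O9, and O9 holds H9. You have one hydrogen on oxygen, a sulfur next to it, and a symmetrical triple bond with a methyl group on either side. Here is the step as drawn: `C[C:6]#[C:7]C.CCC[S:1][OH:9]>>CCC[S@:1](/[C:7](C)=[CH:6]/C)=[O:9]`. The step drawn here, read from left to right, is a syn addition of a sulfenic acid to an alkyne over five centres, giving the vinyl sulfoxide.

Now read the drawing atom by atom. On the right, C6 carries its methyl group, the former H9 and a double bond to C7. C7 carries its methyl group and S1. S1 carries the propyl chain, C7 and O9, and the oxygen is drawn with a double bond to sulfur. O9 has lost H9. So two bonds form, C6-H9 and C7-S1, and one breaks, O9-H9. The atoms to keep in view are S1, O9, H9, C6 and C7.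

Two conventions come next. What follows is electronic energy at B3LYP-D3(BJ)/def2-SVP in the gas phase, with each barrier counted from the complex of the two partners, wherever nothing else is named. By bond order is meant the Wiberg bond order in the IAO basis, by charge the IAO charge.

Now take the bonds C6-H9, C7-S1 and O9-H9 and follow them along the path. The point at 2% of the stretch of the path in which the bonds change has an electronic energy at B3LYP-D3(BJ)/def2-SVP in the gas phase of 9.8 kcal/mol above the complex of the two partners, with 1.92 Å for C6-H9 (bond order 0.07), 2.79 Å for C7-S1 (0.07), 0.99 Å for O9-H9 (0.79).

Where does the transition state lie? The transition state is reached at 44% of the stretch of the path in which the bonds change. How high is it? The calculation gives a barrier of 21.2 kcal/mol in electronic energy above the complex of the two partners at B3LYP-D3(BJ)/def2-SVP in the gas phase. Beside it stands a barrier of 24.3 kcal/mol in electronic energy above the complex of the two partners at ωB97M-V/def2-TZVP//B3LYP-D3(BJ)/def2-SVP in the gas phase.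

How far have the bond changes come there? Judged by how far the bond changes have come at the transition state, 42% on average (under 40% early, over 60% late), the transition state is central; the per cent of the stretch says where it lies on the way, which is another measure. And the two bonds to H9? At the transition state, O9-H9 and C6-H9 are about equally far along. Do those two move as a pair along the path? Along the path O9-H9 and C6-H9 change together. What about the midpoints of the three changes? C6-H9 reaches half of its change at 46% of the stretch of the path in which the bonds change, O9-H9 reaches half of its change at 46% of that stretch, and C7-S1 reaches half of its change at 47% of that stretch. The path runs in one stage.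

Return to C6-H9, C7-S1 and O9-H9. The point at 76% of the stretch of the path in which the bonds change has an electronic energy at B3LYP-D3(BJ)/def2-SVP in the gas phase of 4.1 kcal/mol above the complex of the two partners, with 1.11 Å for C6-H9 (bond order 0.82), 2.09 Å for C7-S1 (0.71), 1.73 Å for O9-H9 (0.10). At 76% of that stretch the path is not yet at its end: the energy there lies 16.7 kcal/mol above the minimum at the product end of the path. For this step you get a reaction energy of -12.6 kcal/mol in electronic energy between the minima at the two ends of the path at B3LYP-D3(BJ)/def2-SVP in the gas phase. Oxidised sulfur needs a larger basis than def2-SVP. On the same geometries the more reliable ωB97M-V/def2-TZVP gives this step a reaction energy of -20.2 kcal/mol.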